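The forecaster saw the structures, the bonds that change, the level and the medium, and it saw no number of the calculation. The step as drawn is `C[C:8](C)(/[CH:6]=[CH:1]/c1ccncc1)[S:7][C:3]#[N:2]>>C[C:8](C)=[CH:6][C@@H:1](c1ccncc1)[N:2]=[C:3]=[S:7]`. The step drawn here, read from left to right, is a [3,3]-sigmatropic rearrangement of an allylic cyanate or thiocyanate to an isocyanate or isothiocyanate. In the reactant S7 joins C8 to C3, and C3 ends in N2 as the cyano group. C8 bears two methyl groups and is bonded to C6. C6 is double-bonded to C1, and C1 carries the pyridine ring. In the product N2 is bonded to C1, and S7 stands at the end of the chain. N2-C1 forms and S7-C8 breaks. Along the chain C6-C1 drops to a single bond, C8-C6 rises to a double bond, C3-S7 rises to a double bond and N2-C3 drops from a triple to a double bond. The reacting atoms S7, C3, N2, C1, C6 and C8 make up a ring of six atoms at the transition state.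

The forecaster reasoned that the tertiary carbon C8 should stabilize positive charge as S7-C8 breaks. It reasoned that the pyridine ring next to C1 should delocalize charge at the other terminus. The forecaster expected a polarized transition state with considerable ion-pair character. The forecaster inferred that S7-C8 should be stretched well beyond its normal length at the saddle point. The forecaster reasoned that N2-C1 should still be long there, since the nitrogen of a thiocyanate should be only a modest nucleophile. It argued that the carbon next to the ring should need little bond making to be stabilized. The forecaster judged that the gain of a trisubstituted alkene and of the isothiocyanate linkage would offset the lost conjugation between alkene and pyridine, and it concluded that the transition state should lie near the middle of the path. The forecaster thought that a tertiary migrating terminus and a benzylic-like receiving carbon should make the shift thermally accessible near ambient conditions.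

Here the level is ωB97M-V/def2-TZVP//B3LYP-D3(BJ)/def2-SVP in the gas phase, energies are told in free energy (harmonic, 1 atm) and a barrier is measured from the minimum at the reactant end of the path, save where something else is named. Keeping the structures of the saddle point and of the minima on both sides as B3LYP-D3(BJ)/def2-SVP gave them, the barrier in free energy (harmonic, 1 atm) above the minimum at the reactant end of the path in the gas phase is 14.7 kcal/mol at B3LYP-D3(BJ)/def2-SVP, 21.7 kcal/mol at ωB97X-D/6-311+G(d,p), 22.2 kcal/mol at ωB97X-D/def2-SVP, 22.7 kcal/mol at ωB97X-D/def2-TZVP and 23.9 kcal/mol at ωB97M-V/def2-TZVP. The blind forecast of 23.0 kcal/mol for the barrier in free energy (harmonic, 1 atm) above the minimum at the reactant end of the path at ωB97M-V/def2-TZVP//B3LYP-D3(BJ)/def2-SVP in the gas phase was 0.9 kcal/mol too low, which counts as a hit. Across the whole step the calculation arrives at a reaction energy of -2.4 kcal/mol at ωB97M-V/def2-TZVP//B3LYP-D3(BJ)/def2-SVP in the gas phase, in free energy (harmonic, 1 atm), between the minima at the two ends of the path.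

The geometry of the ring comes next. The sulfur side shows S7-C8 at 1.92 Å at the reactant end of the path and S7-C8 at 2.94 Å at the transition state. The forecast of 2.60 Å for S7-C8 was 0.34 Å too short. The nitrogen side of the ring shows N2-C1 at 1.45 Å at the product end of the path and N2-C1 at 2.18 Å at the transition state. The forecast of 2.30 Å for N2-C1 was 0.12 Å too long, which counts as a hit.

Electron distribution is the following question, and by bond order is meant the Wiberg bond order in the IAO basis, by charge the IAO charge, at B3LYP-D3(BJ)/def2-SVP. Sulfur carries S7 with a charge of 0.19 e at the reactant end of the path, written as S7 beside S7 with a charge of -0.09 e at the transition state. The carbon with the two methyl groups appears as C8 with a charge of 0.02 e at the reactant end of the path and C8 with a charge of 0.14 e at the transition state. At the other terminus the computed values are N2 with a charge of -0.23 e at the reactant end of the path and N2 with a charge of -0.34 e at the transition state, and the ring-bearing carbon has C1 with a charge of -0.13 e at the reactant end of the path and C1 with a charge of 0.00 e at the transition state.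

The saddle point has a bond order of 0.28 for N2-C1 and a bond order of 0.15 for S7-C8. N2-C1 has covered 29% of the way to its product bond order, while S7-C8 has covered 83% of the way to its product bond order. Along the path S7-C8 changes before N2-C1, and along the path the bonds change in one stage. On average the two forming and breaking bonds stand at 56% of their change in bond order at the transition state. The blind forecast that the transition state would be central holds: this is a central transition state.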